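Start with what sits around the four-membered ring in the drawn reaction, `O=[C:8]1[CH:9]=[C:5](C(F)(F)F)[C@@H:3]1c1ccncc1>>O=[C:8]=[CH:9]/[C:5](C(F)(F)F)=[CH:3]/c1ccncc1`. C8 is the carbonyl carbon, and its neighbour C9 carries only a hydrogen. C5 carries the trifluoromethyl group. C3 is the saturated ring carbon, with one hydrogen and a pyridine ring joined through the carbon opposite the ring nitrogen. Reading across the arrow, C8-C3 breaks, C8-C9 rises to a double bond, C5-C3 rises to a double bond and C9-C5 drops to a single bond. The ring is gone, and C8 stands in an open chain as the middle carbon of a ketene.

The step drawn here, read from left to right, is an electrocyclic ring opening of a cyclobutenone to a vinylketene.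

From the structures, the forecaster reasoned that losing the four-membered ring should drive the step. The forecaster thought a ketene a high-energy group next to a ketone, so it expected the product to lie slightly below the reactant. The forecaster reasoned that the pyridine ring should stabilize the transition state as C3 rehybridizes. It also expected that ring to stabilize the vinylketene through extended conjugation. The trifluoromethyl group on C5 was thought to raise the barrier slightly.

How high is the climb, then? For the numbers, barriers are counted from the reactant at its lowest located minimum; unless something else is named they are given in electronic energy, in the gas phase, at ωB97M-V/def2-TZVP//B3LYP-D3(BJ)/def2-SVP. The ring opening faces a barrier in electronic energy above the reactant at its lowest located minimum at ωB97M-V/def2-TZVP//B3LYP-D3(BJ)/def2-SVP in the gas phase that comes to 24.5 kcal/mol. The blind forecast of 27.0 kcal/mol for the barrier in electronic energy above the reactant at its lowest located minimum at ωB97M-V/def2-TZVP//B3LYP-D3(BJ)/def2-SVP in the gas phase was 2.5 kcal/mol too high.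

Now go from the bare electronic energy to the other kinds of energy. Zero-point energy comes in with a barrier in electronic energy with zero-point energy above the reactant at its lowest located minimum at ωB97M-V/def2-TZVP//B3LYP-D3(BJ)/def2-SVP in the gas phase that comes to 23.0 kcal/mol. Enthalpy gives a barrier in enthalpy above the reactant at its lowest located minimum at ωB97M-V/def2-TZVP//B3LYP-D3(BJ)/def2-SVP in the gas phase that comes to 22.9 kcal/mol. The harmonic free energy brings a barrier in free energy (harmonic, 1 atm) above the reactant at its lowest located minimum at ωB97M-V/def2-TZVP//B3LYP-D3(BJ)/def2-SVP in the gas phase that comes to 23.7 kcal/mol. Treating the low modes after Grimme gives a barrier in free energy (low modes after Grimme, 1 atm) above the reactant at its lowest located minimum at ωB97M-V/def2-TZVP//B3LYP-D3(BJ)/def2-SVP in the gas phase that comes to 23.3 kcal/mol.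

The standard state of a dissolved species is the reference concentration at which its free energy is counted. On the molar footing, the harmonic treatment gives a barrier in free energy (harmonic, 1 M) above the reactant at its lowest located minimum at ωB97M-V/def2-TZVP//B3LYP-D3(BJ)/def2-SVP in the gas phase that comes to 23.7 kcal/mol. The low-mode treatment on that footing gives a barrier in free energy (low modes after Grimme, 1 M) above the reactant at its lowest located minimum at ωB97M-V/def2-TZVP//B3LYP-D3(BJ)/def2-SVP in the gas phase that comes to 23.3 kcal/mol.

The method is the next thing to vary. Keeping the structures of the saddle point and of the minima on both sides as B3LYP-D3(BJ)/def2-SVP gave them, the barrier in electronic energy above the reactant at its lowest located minimum in the gas phase is 19.7 kcal/mol at B3LYP-D3(BJ)/def2-SVP, 18.8 kcal/mol at B3LYP-D3(BJ)/def2-TZVP, 23.0 kcal/mol at M06-2X/def2-TZVP and 24.5 kcal/mol at ωB97M-V/def2-TZVP. Two of those comparisons deserve a line each. Set against B3LYP-D3(BJ)/def2-SVP, B3LYP-D3(BJ)/def2-TZVP//B3LYP-D3(BJ)/def2-SVP moves the barrier, counted from the reactant at its lowest located minimum, by 0.9 kcal/mol, which counts as about the same, both in electronic energy in the gas phase. Set against B3LYP-D3(BJ)/def2-SVP, M06-2X/def2-TZVP//B3LYP-D3(BJ)/def2-SVP raises the barrier, counted from the reactant at its lowest located minimum, by 3.4 kcal/mol, both in electronic energy in the gas phase.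

Last comes the surrounding medium, with two continuum models for each of two solvents. Taking acetonitrile, going from the gas phase to a conductor-like polarizable continuum model of acetonitrile at B3LYP-D3(BJ)/def2-SVP, in electronic energy, raises the barrier, counted from the reactant at its lowest located minimum, by 1.1 kcal/mol. With its other model, going from the gas phase to the SMD (solvation model based on density) continuum model of acetonitrile at B3LYP-D3(BJ)/def2-SVP, in electronic energy, raises the barrier, counted from the reactant at its lowest located minimum, by 1.6 kcal/mol. Turning to toluene, going from the gas phase to a conductor-like polarizable continuum model of toluene at B3LYP-D3(BJ)/def2-SVP, in electronic energy, moves the barrier, counted from the reactant at its lowest located minimum, by 0.6 kcal/mol, which counts as about the same. Its other model completes the set: going from the gas phase to the SMD (solvation model based on density) continuum model of toluene at B3LYP-D3(BJ)/def2-SVP, in electronic energy, raises the barrier, counted from the reactant at its lowest located minimum, by 1.1 kcal/mol.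

What remains is where the step leads. The path ends with a reaction energy in electronic energy between the minima at the two ends of the path at ωB97M-V/def2-TZVP//B3LYP-D3(BJ)/def2-SVP in the gas phase that comes to -1.9 kcal/mol. The geometry's own method gives a reaction energy in electronic energy between the minima at the two ends of the path at B3LYP-D3(BJ)/def2-SVP in the gas phase that comes to -5.6 kcal/mol. The separated molecules show a reaction energy in electronic energy between the separate, relaxed molecules of the two sides at ωB97M-V/def2-TZVP//B3LYP-D3(BJ)/def2-SVP in the gas phase that comes to -1.8 kcal/mol. The blind forecast of -4.0 kcal/mol for the reaction energy in electronic energy between the separate, relaxed molecules of the two sides at ωB97M-V/def2-TZVP//B3LYP-D3(BJ)/def2-SVP in the gas phase was 2.2 kcal/mol too low.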